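`[Au+:4]<-1(<-[C:2]2N(C(=C(C)N2C)C)C)<-[C:1](C)#[C:3]1c1ccc(-c2cnc3c(c2)n(c([nH]3)=O)C)cc1[NH2:5]`

Next to the gold sit the carbene carbon C2 and the alkyne carbons C1 and C3: `[Au+:4]<-1(<-[C:2]2N(C(=C(C)N2C)C)C)<-[C:1](C)#[C:3]1c1ccc(-c2cnc3c(c2)n(c([nH]3)=O)C)cc1[NH2:5]>>[Au:4](<-[C:2]1N(C(=C(N1C)C)C)C)[C:3]1=[C:1]([NH2+:5]c2cc(ccc12)-c1cc2c(nc1)[nH]c(n2C)=O)C`. An arrow in the drawing shows a ligand atom that lends electrons to the metal, and arrows from neighbouring carbons stand for one side-on hold. In the starting complex Au4 holds a tetramethyl imidazolylidene carbene. C3 carries an aryl ring, C1 a methyl group, and N5 is an amino nitrogen on that aryl ring, which also bears a fused heteroaryl group. What happens here is the attack of an ortho heteroatom on an aryl alkyne bound to gold. By the drawing, C1-N5 forms, and Au4-C1 breaks. In the end drawing, C1, C3, N5 and two aryl carbons make up a five-membered ring, with Au4 bonded to C3 and C2. The geometries and energies are those of OrbMol v2, which is a neural network potential. The whole is a singly charged cation, treated without a counterion.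

The forecaster saw the structures, the type of step, the method and a remark on the start, but no number. The forecaster pictured gold holding the alkyne side-on, with the strongly donating carbene on the far side pushing electron density into the metal, which dulled the cation a little yet promised a stabilised vinyl gold. With the aryl ring on C3 and only a methyl on C1, it took the alkyne to be slightly slipped already, gold nearer C3 and C1 open to attack, the methyl helping C1 carry partial positive charge, but it probably had this slip and polarity backwards, as the amino-bearing aryl ring should stabilise that charge better at C3. It judged N5 a modest nucleophile, an aniline nitrogen sharing its lone pair with a ring that also bore an electron-poor heteroaryl group, and it reasoned that the endo five-membered closure demanded a tight, strained approach while the alkyne bent, which argued for a moderate barrier and not a vanishing one. The forecaster reasoned that the product gained a carbon-nitrogen sigma bond, a strong gold-vinyl sigma bond and an aromatic-like ring (this last a mistake, as the four-bonded N5 has no lone pair to make the new ring aromatic), but that its charge sat on an acidic ammonium-type nitrogen with no base around to relieve it, which capped the exothermicity at a moderate value. It judged that a moderately downhill step suggested a somewhat early saddle point, with the forming C1-N5 bond still long and Au4-C1 stretching as gold slid onto C3.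

Now the calculated path. At the transition state C1-N5 is 2.31 Å, in the product form 1.52 Å. The guess for C1-N5 at the transition state, 2.02 Å, was 0.29 Å too short. In the reactant form Au4-C1 is 2.23 Å, at the saddle point 2.68 Å, in the product form 3.04 Å. On Au4-C1 in the transition state the forecaster offered 2.62 Å, which is 0.06 Å too short. Au4-C3 measures 2.09 Å at the saddle point, against 2.28 Å in the reactant form and 2.05 Å in the product form. C3-C1 passes from 1.23 Å in the reactant form to 1.26 Å in the transition state and to 1.34 Å in the product form. In the reactant form the angle Au4-C3-C1 is 72°, at the transition state 104°, in the product form 127°. At the saddle point the angle C2-Au4-C3 is 177°, in the product form 180°.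

On to the energies. OrbMol v2 approximates ωB97M-V/def2-TZVPD; a small network taught at that level on similar steps corrected the electronic energies. The electronic energies hold no zero-point energy. Barriers count from the starting form, as gas-phase electronic energy. The path passes through a saddle point 16.0 kcal/mol above the start. The barrier belongs to one initial conformer. For the barrier the guess came to 12.0 kcal/mol, 4.0 kcal/mol too low. The end lies 4.9 kcal/mol below the start. That leaves an activation barrier of 20.9 kcal/mol for the way back. The guess for the end minus the start, -9.0 kcal/mol, ended up 4.1 kcal/mol too low. The other steps of the cycle were not calculated.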